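Seeing the two molecules side by side, the forecaster thought of nitrogen going for the middle carbon of the small linear molecule. Before I retell that, the bookkeeping from the drawn structures: `C[NH:5][C:2]1=CC1.O=[C:8]=[O:9]>>C[NH:5][C:8](=O)[O:9][C:2]1=CC1`. The amino nitrogen N5 sits on ring carbon C2 of a three-membered ring and carries a methyl group. In the product N5 is bonded to C8, and O9 has taken its place on C2. So C8-N5 forms, C2-O9 forms, and N5-C2 breaks, all in the same step. For naming, partner A is `O=[C:8]=[O:9]`, which bears C8 and O9, and partner B is `C[NH:5][C:2]1=CC1`, which bears C2 and N5.

Now the forecast. The forecaster reasoned that the nitrogen lone pair should find the carbon of the linear molecule an easy target, so the new bond to nitrogen should already be short at the saddle point. The forecaster judged the cleavage of the old bond from nitrogen to the ring carbon to be the hard part. It reasoned that this bond would have to stretch while an oxygen is delivered onto the same carbon, inside a tight ring of four reacting atoms. Orbital overlap in such an arrangement was expected to be poor, and the forecaster thought that neither the methyl group nor the ring double bond would help the developing charges. From that the forecaster inferred its value for the barrier. With one bond pictured as mostly made and another as partly broken, the forecaster concluded that the transition state should be central.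

On to the calculation, geometry to begin with. The reacting atoms N5, C8, O9 and C2 form a ring of four atoms at the transition state, and the path runs in one stage. The optimised saddle point has a C8-N5 distance of 1.51 Å at the transition state, to be set beside a C8-N5 distance of 1.36 Å at the product end of the path. On this length, the blind forecast of 1.65 Å for C8-N5 at the transition state came out 0.14 Å too long, which counts as a hit. The old bond starts with an N5-C2 distance of 1.36 Å at the reactant end of the path and reaches an N5-C2 distance of 1.67 Å at the transition state. The forecast of 1.95 Å for N5-C2 came out 0.28 Å too long. For completeness, the oxygen side shows a C2-O9 distance of 1.61 Å.

Next question: how high does this sit? A convention to note down once: barriers are counted from the separated molecules; unless something else is named they are given in electronic energy, in the gas phase, at ωB97M-V/def2-TZVP//B3LYP-D3(BJ)/def2-SVP. A decomposition is available at the level of the geometry: the 47.0 kcal/mol of electronic energy to distort partner A, the 48.8 kcal/mol of electronic energy to distort partner B and the electronic interaction energy of -38.4 kcal/mol between them add up to the barrier of 57.4 kcal/mol in electronic energy above the separated molecules at B3LYP-D3(BJ)/def2-SVP in the gas phase. Note to self on the other functional: it yields a barrier of 59.2 kcal/mol in electronic energy above the separated molecules at M06-2X/def2-TZVP//B3LYP-D3(BJ)/def2-SVP in the gas phase. The reference number for these notes is a barrier of 57.9 kcal/mol in electronic energy above the separated molecules at ωB97M-V/def2-TZVP//B3LYP-D3(BJ)/def2-SVP in the gas phase. As for the height, the blind forecast of 45.0 kcal/mol for the barrier in electronic energy above the separated molecules at ωB97M-V/def2-TZVP//B3LYP-D3(BJ)/def2-SVP in the gas phase came out 12.9 kcal/mol too low.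

Last, where along the path does the saddle point lie? Definitions for this part: by bond order is meant the Wiberg bond order in the IAO basis, by charge the IAO charge, at B3LYP-D3(BJ)/def2-SVP. Bond by bond, C8-N5 has made 67% of its change in bond order at the transition state, and C2-O9 has made 60% of its change in bond order. For the bond to the ring, N5-C2 has made 48% of its change in bond order. Over the set, on average the three forming and breaking bonds stand at 58% of their change in bond order. Regarding the position, the blind forecast that the transition state would be central holds: the saddle point is central.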